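Two bonds have to break in `CN(C)C(=O)[C:8]1=[C:10](C)[C:6](=[O:7])[C:1](=[O:5])[O:9]1>>CN(C)C(=O)[C:8]([C:10](C)=[C:6]=[O:7])=[O:9].[C-:1]#[O+:5]`: O9-C1 and C1-C6, and no new bond is drawn between separate atoms. The reactant is a five-membered ring of O9, C1, C6, C10 and C8, with the dimethylamide group on C8 and the methyl group on C10. The two ring carbonyl groups stand side by side at C1 and C6. Once O9-C1 and C1-C6 are broken, C1 departs with O5 as carbon monoxide, and C1-O5 rises to a triple bond. O9 then sits on C8 alone, and O9-C8 rises to a double bond. C6 stays bonded to O7 and C10 and becomes the middle carbon of the open chain's ketene unit, where C6-C10 rises to a double bond. C10-C8 drops to a single bond. The step drawn here, read from left to right, is a loss of carbon monoxide from a furan-2,3-dione to an alpha-oxoketene.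

The saddle point and the minima on both sides were optimised at B3LYP-D3(BJ)/def2-SVP in the gas phase. Each further level named here is a single-point energy on those structures. How high is the barrier to opening this ring, what does the whole step cost, and how far do those two numbers differ from level to level?

Unless the sentence names something else, read every energy as electronic energy at B3LYP-D3(BJ)/def2-SVP in the gas phase and every barrier as measured from the reactant at its lowest located minimum. The calculation finds a 29.9 kcal/mol barrier in electronic energy above the reactant at its lowest located minimum at B3LYP-D3(BJ)/def2-SVP in the gas phase. For the whole step there is a reaction energy of 22.5 kcal/mol in electronic energy between the separate, relaxed molecules of the two sides at B3LYP-D3(BJ)/def2-SVP in the gas phase.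

Next comes B3LYP-D3(BJ)/6-31G(d), which yields a 28.3 kcal/mol barrier in electronic energy above the reactant at its lowest located minimum at B3LYP-D3(BJ)/6-31G(d)//B3LYP-D3(BJ)/def2-SVP in the gas phase. The whole step stands at a reaction energy of 22.4 kcal/mol in electronic energy between the separate, relaxed molecules of the two sides at B3LYP-D3(BJ)/6-31G(d)//B3LYP-D3(BJ)/def2-SVP in the gas phase. From B3LYP-D3(BJ)/def2-SVP to B3LYP-D3(BJ)/6-31G(d)//B3LYP-D3(BJ)/def2-SVP the barrier, counted from the reactant at its lowest located minimum, falls by 1.6 kcal/mol; both barriers are in electronic energy in the gas phase.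

The next level is PBE0-D3(BJ)/def2-SVP, which gives a 36.5 kcal/mol barrier in electronic energy above the reactant at its lowest located minimum at PBE0-D3(BJ)/def2-SVP//B3LYP-D3(BJ)/def2-SVP in the gas phase. Its value for the whole step is a reaction energy of 30.6 kcal/mol in electronic energy between the separate, relaxed molecules of the two sides at PBE0-D3(BJ)/def2-SVP//B3LYP-D3(BJ)/def2-SVP in the gas phase. From B3LYP-D3(BJ)/def2-SVP to PBE0-D3(BJ)/def2-SVP//B3LYP-D3(BJ)/def2-SVP the barrier, counted from the reactant at its lowest located minimum, rises by 6.6 kcal/mol; both barriers are in electronic energy in the gas phase.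

With the basis set changed, PBE0-D3(BJ)/def2-TZVP gives a 33.0 kcal/mol barrier in electronic energy above the reactant at its lowest located minimum at PBE0-D3(BJ)/def2-TZVP//B3LYP-D3(BJ)/def2-SVP in the gas phase. Its value for the whole step is a reaction energy of 25.0 kcal/mol in electronic energy between the separate, relaxed molecules of the two sides at PBE0-D3(BJ)/def2-TZVP//B3LYP-D3(BJ)/def2-SVP in the gas phase. From B3LYP-D3(BJ)/def2-SVP to PBE0-D3(BJ)/def2-TZVP//B3LYP-D3(BJ)/def2-SVP the barrier, counted from the reactant at its lowest located minimum, rises by 3.1 kcal/mol; both barriers are in electronic energy in the gas phase.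

The remaining level is ωB97X-D/6-311+G(d,p), with a 30.5 kcal/mol barrier in electronic energy above the reactant at its lowest located minimum at ωB97X-D/6-311+G(d,p)//B3LYP-D3(BJ)/def2-SVP in the gas phase. The whole step there comes to a reaction energy of 16.4 kcal/mol in electronic energy between the separate, relaxed molecules of the two sides at ωB97X-D/6-311+G(d,p)//B3LYP-D3(BJ)/def2-SVP in the gas phase. From B3LYP-D3(BJ)/def2-SVP to ωB97X-D/6-311+G(d,p)//B3LYP-D3(BJ)/def2-SVP the barrier, counted from the reactant at its lowest located minimum, moves by 0.6 kcal/mol: the two values count as about the same; both barriers are in electronic energy in the gas phase.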